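`COC(=O)C[C:6]#[N+:2][S-:9].C/[CH:8]=[CH:4]/C=O>>COC(=O)C[C:6]1=[N:2][S:9][C@@H:4](C=O)[C@@H:8]1C`

`COC(=O)C[C:6]#[N+:2][S-:9].CS/[CH:4]=[CH:8]/C>>COC(=O)C[C:6]1=[N:2][S:9][C@@H:4](SC)[C@@H:8]1C`

The pair shown is made of two reactions of a single class: from left to right as drawn, a 1,3-dipolar cycloaddition of a nitrile sulfide to an alkene each time.

Same in both members, the formyl member and the methylthio member: the left-hand side holds the nitrile sulfide, a chain C6, N2, S9 with a plus charge on N2, a minus charge on S9, and the methylene of a methyl ester side chain on C6. Its partner on that side is an alkene with C8 and C4 as the double-bonded carbons and a methyl group on C8. The right-hand side is one neutral molecule, a five-membered ring running C6, N2, S9, C4, C8. Two bonds form, C6-C8 and S9-C4. C8-C4 drops to a single bond. C6-N2 is drawn triple on the left-hand side and double on the right-hand side.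

The one changed group is the substituent on C4. In the formyl member it is a formyl group, attached through its carbon. In the methylthio member it is a methylthio group, attached through a second sulfur, separate from S9. On both sides of each reaction this group stands directly on C4, an atom whose bonds change, and next to C8, which takes the new bond to C6.

What is compared throughout is the electronic reaction energy at B3LYP-D3(BJ)/def2-SVP; right-hand side less left-hand side, taken between the separate, relaxed molecules of the two sides: that is either member's reaction energy; the same structures, those optimised in the gas phase, are used in both media; a difference of 1.0 kcal/mol or less is too close to call; above that, the lower reaction energy is the more negative or less positive one.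

The reaction energies in the gas phase are -44.2 kcal/mol (the formyl member) and -49.7 kcal/mol (the methylthio member), so that the methylthio member lies 5.5 kcal/mol lower.

In a conductor-like polarizable continuum model of toluene the formyl member shows a reaction energy of -41.6 kcal/mol, the methylthio member one of -47.7 kcal/mol; the methylthio member's reaction energy is the lower of the two, by 6.1 kcal/mol.

Subtracting the formyl member's reaction energy from the methylthio member's gives the energy of a formal exchange: the methylthio member's reaction forwards, the formyl member's backwards.

Putting the conductor-like model of toluene in place of the gas phase shifts the formyl member's reaction energy by +2.6 kcal/mol and the methylthio member's by +2.0 kcal/mol: the difference goes from -5.5 kcal/mol to -6.1 kcal/mol, a change of 0.6 kcal/mol.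

For 1,131 pairs from 621 reactions of the class, 0.4 kcal/mol is the median size of a difference's change, 1.4 kcal/mol that of a reaction energy's shift; in eight pairs out of ten the change is 0.8 kcal/mol or less; of 879 pairs with a lower member in the gas phase, that member is still the lower in the conductor-like model of toluene in 854, the other one in 1, and the call is too close in 24; this pair is part of that count.

On a further pair from this class, carry the difference in the gas phase over unchanged; eight times out of ten the difference in the conductor-like model of toluene lies within 0.8 kcal/mol of that; the lower member stays the lower in 854 of 879 pairs that can be ranked; the 0.4 kcal/mol of a difference compares with 1.4 kcal/mol for a reaction energy on its own: at least double; whether the continuum model is right in itself, these counts do not say.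

This pair: a change of 0.6 kcal/mol in the difference, within the 0.8 kcal/mol that covers eight pairs in ten; the ranking is the same both times: the methylthio member lies lower in the gas phase and in the conductor-like model of toluene.

How often such an estimate holds was counted on some computed cases of the class; for further cases it may hold less often.

With the geometries unchanged, a better level, ωB97M-V/def2-TZVP, gives gas-phase reaction energies of -51.4 kcal/mol for the formyl member and -55.8 kcal/mol for the methylthio member.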